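I begin with what the forecaster could see. It had the structures, the bonds that change, the level and the medium. It had no number from the calculation. I look at the same drawing: `c1c(cc([C:3](=[CH2:1])/[CH:6]=[CH:2]/C=C/C(O)=O)c2CCC(C)(C)c21)C(C)(C)C.C[CH:8]C>>C1C(C)(c2c(C1)c(cc(c2)C(C)(C)C)[C:3](/[CH:6]=[CH:2]/C=C/C(=O)O)[CH2:1][CH:8](C)C)C`

The step is an attack of a carbon radical on the unsubstituted end of a vinyl arene.

I read the labels and commit to them. C1 is the methylene carbon, with two hydrogens and a double bond to C3. C3 carries the aryl ring and C6. C6 is double-bonded to C2, and the chain runs on to the carboxyl group. The aryl ring bears a tert-butyl group and is fused to a five-membered ring with a carbon that carries two methyl groups. C8 is the radical carbon of the isopropyl radical. One bond forms: C1-C8. C1-C3 falls to a single bond. In the product the unpaired electron is drawn on C3.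

Now the forecaster's reasoning. The forecaster reasoned that the new radical on C3 would be very well stabilised. It thought the unpaired electron would spread along the dienoic acid chain through C6 and C2. The forecaster judged that the aryl ring would add less, since an ortho ring substituent should twist it. The forecaster expected a strongly exothermic step. It reasoned that the isopropyl radical would be nucleophilic and that the chain would be electron-poor. The forecaster thought polar charge transfer should help the transition state as well. Both factors should give an early transition state and a small intrinsic barrier. Against this, the radical centre should pyramidalise slightly, and C1 should begin to rehybridise. Measured from separated partners, the barrier should be small. The forecaster assumed that dispersion contact with the large pi system would lower the energy of the paired partners. It reasoned that this contact would be partly lost at the approach geometry, and that the barrier should be higher on that count. The forecaster reasoned that an early transition state should keep C1-C8 long. It expected that bond to be longer than in less activated alkenes.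

Now I turn to the calculation. Before any energy I fix the terms: barriers count from the complex of the two partners, as gas-phase electronic energy. OrbMol v2 (a neural network potential) produced the energies and structures.

I take the energies now. The step comes with a -40.0 kcal/mol reaction energy between the minima at either end. The step has a barrier that comes to 3.8 kcal/mol. The blind guess of 6.0 kcal/mol for the barrier came out 2.2 kcal/mol too high. The barrier starts from a single conformer and arrangement of the partners, and a lower one may exist.

Then I turn to the bonds of the chain. For the methylene carbon and its neighbour I line up C1-C3 at 1.33 Å at the reactant end, C1-C3 at 1.35 Å at the transition state and C1-C3 at 1.50 Å at the path's end. The neighbouring bond shows a C3-C6 distance of 1.47 Å at the reactant end of the path, C3-C6 at 1.45 Å in the transition structure and C3-C6 at 1.36 Å at the product end of the path. The bond beyond that shows C6-C2 at 1.34 Å at the start of the path, C6-C2 at 1.35 Å at the saddle point and C6-C2 at 1.41 Å at the product end of the path.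

Last comes the new bond. I note C1-C8 at 1.55 Å at the product end. The distance in question is C1-C8 at 2.45 Å in the transition state. The guess of 2.33 Å for C1-C8 lay 0.12 Å too short. The potential aims to copy ωB97M-V in def2-TZVPD.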